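`C[CH2:5][CH2:7][O:8][CH:9]=[O:4]>>C[CH:5]=[CH2:7].[O:8]=[CH:9][OH:4]`

`O=C1CCC[CH2:5][C@H:7]1[O:8][CH:9]=[O:4]>>[OH:4][CH:9]=[O:8].O=C1CCC[CH:5]=[CH:7]1`

As drawn, from left to right, either reaction is an ester pyrolysis (syn elimination of an acid from a carboxylic or carbonic ester).

The single change between the two structures is the group on O8: a propyl group in the propyl member, a 2-oxocyclohexyl group in the 2-oxocyclohexyl member. The propyl member is propyl formate, with a straight three-carbon chain on the ester oxygen O8. The 2-oxocyclohexyl member is a formate ester whose carbons form a six-membered ring holding a ketone. In both members, C9 is bonded to O8 and double-bonded to O4, C7 bears O8 and is bonded to C5, and C5 carries H5. In both, H5-O4 forms, while H5-C5 and C7-O8 break. C5-C7 rises to a double bond, O8-C9 rises to a double bond, and C9-O4 drops to a single bond. H5, O4, C9, O8, C7 and C5 make a ring of six atoms at the transition state. In the 2-oxocyclohexyl member the ketone carbon is bonded directly to C7, the atom whose bond to O8 breaks, and C5 and C7 both belong to the carbon ring. In the propyl member C7 carries two hydrogens and C5 a methyl group. The propyl member gives propene and formic acid; the 2-oxocyclohexyl member gives formic acid and cyclohexenone, with the new double bond next to the ketone carbon.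

The numbers compared are electronic energies at B3LYP-D3(BJ)/def2-SVP; the zero of both barriers is the reactant at its lowest located minimum; which barrier is the lower is said only for gaps over 1.0 kcal/mol; the energies in both media rest on the geometries optimised in the gas phase. In the gas phase, the propyl member has a barrier of 49.8 kcal/mol and the 2-oxocyclohexyl member one of 48.7 kcal/mol: the 2-oxocyclohexyl member has the lower one, by 1.1 kcal/mol. For the propyl member the barrier in a conductor-like polarizable continuum model of toluene is 49.4 kcal/mol, for the 2-oxocyclohexyl member it is 49.0 kcal/mol; with 0.4 kcal/mol between the two, the barriers are too close to call. Going from the gas phase to the conductor-like model of toluene, the barrier of the propyl member moves by -0.4 kcal/mol, that of the 2-oxocyclohexyl member by +0.3 kcal/mol; the gap between the two, counted as the 2-oxocyclohexyl member's barrier less the propyl member's, changes from -1.1 kcal/mol to -0.4 kcal/mol, by 0.7 kcal/mol. For the 157 pairs counted in this class, which 169 reactions make up, 0.4 kcal/mol is the median size of a barrier's move and 0.4 kcal/mol that of a gap's; eight of ten gaps move by 0.8 kcal/mol or less; among the 105 pairs with a called gap in the gas phase the order is the same in the conductor-like model of toluene for 100, the other way round for none and too close to call for 5; this pair is among those counted. For a further pair of this class, what the gap is in the gas phase serves as the estimate in the conductor-like model of toluene, and 0.8 kcal/mol is what eight of ten keep within; against a gap's 0.4 kcal/mol, a barrier's own median move is 0.4 kcal/mol: no more; these numbers leave aside how near the continuum model comes to the truth. Worked on this pair: a move of 0.7 kcal/mol, within the 0.8 kcal/mol that eight of ten keep; the order of the two is called in the gas phase and too close to call in the conductor-like model of toluene.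

How often such an estimate holds was counted on some computed cases of the class; for further cases it may hold less often.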